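`[H]/[N:9]=[C:5](/[CH:3]=[CH:2]\N=C)[NH:6]N`

N6-C2 has to be made and N6-C5 has to be broken, as read off the labelled reaction `[H]/[N:9]=[C:5](/[CH:3]=[CH:2]\N=C)[NH:6]N>>C=N[CH:2]([CH:3]=[C:5]=[NH:9])[NH:6]N`. Sorted by what happens to the bonds, this step stands with steps that start from one molecule, from two public data sets, recomputed at one level, in which likewise a carbon-nitrogen bond forms, a carbon-nitrogen bond breaks, a carbon-carbon single bond becomes a double bond and a carbon-carbon double bond becomes a single bond. The sorting looks at the changing bonds and at which of them share an atom, at nothing beyond in the molecule; the members hold up to 9 non-hydrogen atoms. The reactant is an open chain with no ring. Its carbon C5 bears no hydrogen and carries three substituents: N9, an imine nitrogen with one hydrogen, doubly bonded to C5; N6, which bears one hydrogen and a terminal amino group; and C3. C3 and C2 share a double bond and each has one hydrogen. C2 also holds a nitrogen that is doubly bonded to a methylene end. The three carbons C2, C3 and C5 form the chain that links the two attachment points of N6. N6-C5 breaks and N6-C2 forms, which places the nitrogen substituent on C2. C2-C3 drops to a single bond, and C5-C3 rises to a double bond. In the product, C2 is a saturated carbon bearing one hydrogen, N6, C3 and the nitrogen of the methylene unit, while C5 now has just two neighbours, C3 and N9, and is doubly bonded to both. At the saddle point, four of the five labelled atoms form a ring, and the other one lies outside it. Measured from the minimum at the reactant end of the path, the two barriers share one level, B3LYP-D3(BJ)/def2-SVP in the gas phase, which also gave geometries and harmonic frequencies; in this class one molecule passes through the saddle point. The energy that vibrations keep at absolute zero, the zero-point energy, differs between starting point and saddle point: that difference is added to the electronic barrier. With zero-point energy the barrier of this step reads 63.4 kcal/mol, in electronic energy 65.3 kcal/mol: they differ by the correction, -1.9 kcal/mol. In the 165 steps counted for this class the median correction is -1.8 kcal/mol, four in five from -2.9 kcal/mol to -1.1 kcal/mol; this step's correction lies inside that range. The rule to carry over: electronic barrier less 1.8 kcal/mol gives the barrier with zero-point energy, within 1.1 kcal/mol for at least four in five counted steps. On this step the rule predicts 63.5 kcal/mol, the calculation finds 63.4 kcal/mol, 0.1 kcal/mol away, inside the margin.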